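`COC(OC)[C:9]1=[C:10](F)[C:8](=[O:7])[C:6](=[O:5])[O:3]1`

The five-membered ring of the reactant is built from O3, C9, C10, C8 and C6. The dimethoxymethyl group sits on C9 and fluorine on C10, while C8 and C6 are adjacent carbonyl carbons bearing O7 and O5. C6 is also bonded to the ring oxygen O3. The step as drawn runs `COC(OC)[C:9]1=[C:10](F)[C:8](=[O:7])[C:6](=[O:5])[O:3]1>>COC(OC)[C:9]([C:10](F)=[C:8]=[O:7])=[O:3].[C-:6]#[O+:5]`. As drawn, from left to right, this step is a loss of carbon monoxide from a furan-2,3-dione to an alpha-oxoketene.

Two bonds break, O3-C6 and C6-C8, and both end at C6, which leaves with O5 as carbon monoxide. The remaining four ring atoms open into a chain. C6-O5 becomes a triple bond, O3-C9 rises to a double bond, C10-C9 drops to a single bond, and C8-C10 gains double-bond character, so C8 stands between C10 and O7 as the central ketene carbon.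

From these structures, one would expect both ring bonds at C6 to stretch in one concerted event. The forecaster assumed that this would happen without much charge separation. It reasoned that the conjugated electrons of the ring would flow smoothly into the ketene. The barrier should then stay well below the strength of a carbon-carbon single bond. Carbon monoxide was expected to supply much of the driving force, but the forecaster judged that the lost ring conjugation and the fluorine on the ketene would outweigh it. The products should therefore lie above the reactant.

How high is the saddle point? For all that comes next, energies are given in electronic energy at ωB97M-V/def2-TZVP//B3LYP-D3(BJ)/def2-SVP in the gas phase and a barrier is counted from the reactant at its lowest located minimum, unless something else is named. The calculation arrives at a barrier that comes to 30.2 kcal/mol in electronic energy above the reactant at its lowest located minimum at ωB97M-V/def2-TZVP//B3LYP-D3(BJ)/def2-SVP in the gas phase. The blind forecast of 31.0 kcal/mol for the barrier in electronic energy above the reactant at its lowest located minimum at ωB97M-V/def2-TZVP//B3LYP-D3(BJ)/def2-SVP in the gas phase turned out 0.8 kcal/mol too high, which counts as a hit.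

Other levels can be applied to the same structures: on the geometries optimised at B3LYP-D3(BJ)/def2-SVP, the saddle point's and those of the minima on both sides, the barrier in electronic energy above the reactant at its lowest located minimum in the gas phase comes to 30.2 kcal/mol at B3LYP-D3(BJ)/def2-SVP, 30.9 kcal/mol at M06-2X/def2-TZVP, 37.7 kcal/mol at PBE0-D3(BJ)/def2-SVP, 35.5 kcal/mol at PBE0-D3(BJ)/def2-TZVP and 30.2 kcal/mol at ωB97M-V/def2-TZVP. Set against the level that supplied the geometries, from B3LYP-D3(BJ)/def2-SVP to M06-2X/def2-TZVP//B3LYP-D3(BJ)/def2-SVP the barrier, counted from the reactant at its lowest located minimum, moves by 0.7 kcal/mol: the two values count as about the same; both barriers are in electronic energy in the gas phase. Next in line, from B3LYP-D3(BJ)/def2-SVP to PBE0-D3(BJ)/def2-SVP//B3LYP-D3(BJ)/def2-SVP the barrier, counted from the reactant at its lowest located minimum, rises by 7.5 kcal/mol; both barriers are in electronic energy in the gas phase. For the remaining comparison, from B3LYP-D3(BJ)/def2-SVP to PBE0-D3(BJ)/def2-TZVP//B3LYP-D3(BJ)/def2-SVP the barrier, counted from the reactant at its lowest located minimum, rises by 5.3 kcal/mol; both barriers are in electronic energy in the gas phase.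

The step leads to the ketene and carbon monoxide. The path ends with a 17.9 kcal/mol reaction energy in electronic energy between the minima at the two ends of the path at ωB97M-V/def2-TZVP//B3LYP-D3(BJ)/def2-SVP in the gas phase. The geometry's own level yields a 22.9 kcal/mol reaction energy in electronic energy between the minima at the two ends of the path at B3LYP-D3(BJ)/def2-SVP in the gas phase. The two products, once apart, show a 17.6 kcal/mol reaction energy in electronic energy between the separate, relaxed molecules of the two sides at ωB97M-V/def2-TZVP//B3LYP-D3(BJ)/def2-SVP in the gas phase. The blind forecast of 10.0 kcal/mol for the reaction energy in electronic energy between the separate, relaxed molecules of the two sides at ωB97M-V/def2-TZVP//B3LYP-D3(BJ)/def2-SVP in the gas phase turned out 7.6 kcal/mol too low.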